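Notes for later, the two reactions as drawn. Dimethoxymethyl member: `COC(OC)[C:7](=[O:9])[CH:8]=[C:2]=[O:10].C[C:5](C(F)(F)F)=[O:1]>>COC(OC)[C:7]1=[CH:8][C:2](=[O:10])[O:1][C@@:5](C)(C(F)(F)F)[O:9]1`. 4-chlorophenyl member: `Clc1ccc([C:7]([CH:8]=[C:2]=[O:10])=[O:9])cc1.C[C:5](C(F)(F)F)=[O:1]>>C[C@@:5]1(C(F)(F)F)[O:9][C:7](c2ccc(Cl)cc2)=[CH:8][C:2](=[O:10])[O:1]1`.

One class holds both reactions shown: taken from left to right as drawn, either one is a [4+2] cycloaddition of an alpha-oxoketene with a carbonyl compound to a 1,3-dioxin-4-one.

Same in both: the ketone partner on the left-hand side, where C5 carries a methyl group and a trifluoromethyl group and is double-bonded to O1. Beside it stands an open chain, with C7 double-bonded to O9 and singly bonded to C8, C8 double-bonded to C2, and C2 double-bonded to O10. The right-hand side of each reaction is a single molecule with a six-membered ring. Its ring atoms, in sequence, are O1, C2, C8, C7, O9 and C5. Two new bonds are there that the left-hand side lacks: O9-C5 and C2-O1, and each of them closes the ring. C5 now holds both ring oxygens, O1 and O9. No pair of bonded atoms comes apart, but three double bonds are gone: C5-O1, O9-C7 and C8-C2 each drop to a single bond. C7-C8 rises to a double bond.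

The one changed group sits on C7. In the dimethoxymethyl member it is a carbon bearing two methoxy groups; in the 4-chlorophenyl member it is a benzene ring with chlorine para to the point of attachment. On the left-hand side the group is on C7, an atom whose bonds change, and it is next to O9 and C8. On the right-hand side it is still on C7, now a ring atom.

Reactants and products keep their gas-phase structures, and the solvent model is applied to these in a single-point calculation; two reaction energies within 1.0 kcal/mol of each other are too close to call; otherwise the more negative one is named as the lower; either member's reaction energy is a difference between the separate, relaxed molecules of the two sides: right-hand side less left-hand side; the reaction energies compared are electronic ones, from the single level B3LYP-D3(BJ)/def2-SVP.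

For the reaction energy in the gas phase the calculation returns -29.4 kcal/mol for the dimethoxymethyl member and -33.3 kcal/mol for the 4-chlorophenyl member: a difference of 3.9 kcal/mol, and the 4-chlorophenyl member lies lower.

Taken in a conductor-like polarizable continuum model of acetonitrile, the reaction energy is -28.1 kcal/mol in the dimethoxymethyl member's case and -30.9 kcal/mol in the 4-chlorophenyl member's; the 4-chlorophenyl member's reaction energy is the lower of the two, by 2.8 kcal/mol.

The 4-chlorophenyl member's reaction energy less the dimethoxymethyl member's equals the energy of an exchange on paper, in which the 4-chlorophenyl member's reaction runs forwards and the dimethoxymethyl member's backwards.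

Putting the conductor-like model of acetonitrile in place of the gas phase shifts the dimethoxymethyl member's reaction energy by +1.3 kcal/mol and the 4-chlorophenyl member's by +2.4 kcal/mol: the difference goes from -3.9 kcal/mol to -2.8 kcal/mol, a change of 1.1 kcal/mol.

For 824 pairs from 468 reactions of the class, the median sizes are 1.7 kcal/mol for the shift of a reaction energy and 0.5 kcal/mol for the change of a difference; in eight pairs out of ten the change stays at 1.1 kcal/mol or less; ranking is possible in the gas phase for 551 pairs: in the conductor-like model of acetonitrile the ranking comes out the same in 502, opposite in 1, too close to call in 48; that count includes this pair.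

If the pair is a new one of this class, estimate the difference in the conductor-like model of acetonitrile by the one in the gas phase; eight times out of ten the two lie within 1.1 kcal/mol; in 502 of the 551 ranked pairs the lower member stays the same; for a single reaction energy the median shift is 1.7 kcal/mol, two times the difference's 0.5 kcal/mol or more; the 1.1 kcal/mol reflects how the differences scatter, not how accurate the continuum model is.

The rule, applied to this pair, misses by 1.1 kcal/mol, within the 1.1 kcal/mol allowed; and the 4-chlorophenyl member keeps the lower reaction energy from the gas phase to the conductor-like model of acetonitrile.

How often such an estimate holds was counted on some computed cases of the class; for further cases it may hold less often.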